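`COC(=O)C[N+:8](=[CH2:2])[O-:9].O=C[CH:7]=[CH2:4]`

On the nitrone partner, C2 is a methylene end bonded to N8, which bears the formal positive charge, while O9 on the same nitrogen bears the formal negative charge; the ester group stands one carbon away from N8. On the other partner, C4 is a methylene end and C7 bears the formyl group. The step as drawn is `COC(=O)C[N+:8](=[CH2:2])[O-:9].O=C[CH:7]=[CH2:4]>>COC(=O)C[N:8]1[CH2:2][CH2:4][C@H:7](C=O)[O:9]1`. As drawn, from left to right, this step is a 1,3-dipolar cycloaddition of a nitrone to an alkene. The new bonds C2-C4 and O9-C7 form, C2-N8 and C4-C7 each drop to a single bond, and a five-membered ring closes, with the formyl group on C7 next to O9.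

The forecaster reasoned that the formyl group would lower the alkene's empty orbital and speed the reaction. The forecaster judged that this regiochemistry would be less favorable in orbital terms, so the barrier should stay near the middle of the usual range. From the structures one would expect an exothermic reaction, with two pi bonds turned into two sigma bonds. The forecaster reasoned that the lost delocalization of the nitrone and the lost conjugation of the alkene with the formyl group would temper that release.

The transition state on this path is exo, with the formyl group s-cis to the reacting C4-C7 double bond, and its reacting atoms form a ring of five atoms. For what follows, unless something else is named, an energy here is an electronic energy at ωB97M-V/def2-TZVP on geometries from B3LYP-D3(BJ)/def2-SVP in the gas phase and a barrier is counted from the separated molecules. The calculation finds a 7.2 kcal/mol barrier in electronic energy above the separated molecules at ωB97M-V/def2-TZVP//B3LYP-D3(BJ)/def2-SVP in the gas phase. The blind forecast of 15.0 kcal/mol for the barrier in electronic energy above the separated molecules at ωB97M-V/def2-TZVP//B3LYP-D3(BJ)/def2-SVP in the gas phase turned out 7.8 kcal/mol too high.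

That figure is one choice among several. With zero-point energy included, the saddle point stands at a 9.0 kcal/mol barrier in electronic energy with zero-point energy above the separated molecules at ωB97M-V/def2-TZVP//B3LYP-D3(BJ)/def2-SVP in the gas phase. The enthalpy counterpart is an 8.2 kcal/mol barrier in enthalpy above the separated molecules at ωB97M-V/def2-TZVP//B3LYP-D3(BJ)/def2-SVP in the gas phase. The step to free energy brings a 21.3 kcal/mol barrier in free energy (harmonic, 1 atm) above the separated molecules at ωB97M-V/def2-TZVP//B3LYP-D3(BJ)/def2-SVP in the gas phase. The treatment of low modes after Grimme places each vibration's entropy between that of a harmonic oscillator and that of a free rotor, closer to the rotor the softer the vibration, while zero-point energy and enthalpy stay harmonic. That treatment yields a 22.0 kcal/mol barrier in free energy (low modes after Grimme, 1 atm) above the separated molecules at ωB97M-V/def2-TZVP//B3LYP-D3(BJ)/def2-SVP in the gas phase. The change of standard state leads to a 19.4 kcal/mol barrier in free energy (harmonic, 1 M) above the separated molecules at ωB97M-V/def2-TZVP//B3LYP-D3(BJ)/def2-SVP in the gas phase and to a 20.1 kcal/mol barrier in free energy (low modes after Grimme, 1 M) above the separated molecules at ωB97M-V/def2-TZVP//B3LYP-D3(BJ)/def2-SVP in the gas phase.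

The count may also start from the complex that the two partners form. From that zero, the electronic climb is an 11.8 kcal/mol barrier in electronic energy above the complex of the two partners at ωB97M-V/def2-TZVP//B3LYP-D3(BJ)/def2-SVP in the gas phase. The same zero gives a 13.7 kcal/mol barrier in free energy (low modes after Grimme, 1 M) above the complex of the two partners at ωB97M-V/def2-TZVP//B3LYP-D3(BJ)/def2-SVP in the gas phase.

The step ends in the ring. It has a -34.9 kcal/mol reaction energy in electronic energy between the separate, relaxed molecules of the two sides at ωB97M-V/def2-TZVP//B3LYP-D3(BJ)/def2-SVP in the gas phase. The blind forecast of -27.0 kcal/mol for the reaction energy in electronic energy between the separate, relaxed molecules of the two sides at ωB97M-V/def2-TZVP//B3LYP-D3(BJ)/def2-SVP in the gas phase turned out 7.9 kcal/mol too high. The path has a -29.6 kcal/mol reaction energy in electronic energy between the minima at the two ends of the path at ωB97M-V/def2-TZVP//B3LYP-D3(BJ)/def2-SVP in the gas phase. The same path also has a -23.0 kcal/mol reaction energy in electronic energy between the minima at the two ends of the path at B3LYP-D3(BJ)/def2-SVP in the gas phase.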